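The question set is to trace the step `COC(=O)[C:8]#[N+:4][N-:2]C.c1ccc(C[C:3]#[CH:5])nc1>>COC(=O)[c:8]1[n:4][n:2](C)[cH:5][c:3]1Cc1ccccn1` along its path, from the two partners toward the ring, and to state its barrier.

In the nitrile imine, the ester group sits on C8, and C8 is joined by a triple bond to N4, which carries the formal positive charge. N4 is bonded to N2, which carries the formal negative charge and a methyl group. In the alkyne, C3 and C5 are joined by a triple bond: C5 is the terminal carbon and bears a hydrogen, while C3 bears a methylene group that links it to a pyridine ring, at the ring carbon next to the ring nitrogen. The nitrile imine thus supplies a chain of three atoms, C8, N4 and N2, and the alkyne supplies the pair C3 and C5.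

As drawn, from left to right, this step is a 1,3-dipolar cycloaddition of a nitrile imine to an alkyne. Two bonds form: C8-C3, which joins the carbon with the ester group to the carbon with the methylene group, and N2-C5, which joins the nitrogen with the methyl group to the terminal carbon. The product as drawn holds a new ring of five atoms beside the pyridine ring, and it carries formal charges nowhere.

Two conventions come in here. By bond order is meant the Wiberg bond order in the IAO basis, by charge the IAO charge. Energies are given in electronic energy at B3LYP-D3(BJ)/def2-SVP in the gas phase, unless something else is named, and a barrier is counted from the complex of the two partners.

Where does the transition state lie? The transition state comes at 21% of the stretch of the path in which the bonds change. The atoms to read at that point are C8 with C3 and N2 with C5. 21% into the stretch of the path in which the bonds change, the electronic energy at B3LYP-D3(BJ)/def2-SVP in the gas phase stands at 15.2 kcal/mol above the complex of the two partners; C8-C3 is 2.32 Å long (bond order 0.22), N2-C5 is 2.43 Å long (0.19).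

How high is the barrier? The calculation finds a barrier in electronic energy above the complex of the two partners at B3LYP-D3(BJ)/def2-SVP in the gas phase that comes to 15.2 kcal/mol. Beside it stands a barrier in electronic energy above the complex of the two partners at ωB97M-V/def2-TZVP//B3LYP-D3(BJ)/def2-SVP in the gas phase that comes to 16.4 kcal/mol.

How far have the two forming bonds come at the transition state? The two forming bonds have made 16% of their change in bond order at the transition state, on average: by that measure (under 40% early, over 60% late) it is early; where it lies on the way, in per cent of the stretch, is another measure. Along the path the bonds change in one stage.

The bonds to read next are again C8-C3 and N2-C5. 97% into the stretch of the path in which the bonds change, the electronic energy at B3LYP-D3(BJ)/def2-SVP in the gas phase stands at 80.1 kcal/mol below the complex of the two partners; C8-C3 is 1.46 Å long (bond order 1.20), N2-C5 is 1.49 Å long (1.15). The point at 97% of that stretch is not the path's end: its energy stands 24.9 kcal/mol above the minimum at the product end of the path. The whole path carries a reaction energy in electronic energy between the minima at the two ends of the path at B3LYP-D3(BJ)/def2-SVP in the gas phase that comes to -105.0 kcal/mol.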